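Let us put the two structures on the board, `[H]/[N:2]=[N:1]\C=[C:7](\N)[CH3:9]` on the left and `[NH2+]=[C:7]=C[N:1]([NH-:2])[CH3:9]` on the right, and begin where the forecaster began. The forecaster thought at once of a methyl group that wanders: it pictured a saturated carbon crossing a frame of three atoms in a single event. To the forecaster such a shift should be awkward, and the migrating carbon would have to bridge both ends through two stretched partial bonds. The forecaster reasoned that a methyl carbon could not draw on the orbital help open to a migrating hydrogen, and it reasoned that the bridging fragment should therefore cost a great deal.

Then the forecaster looked at the right-hand side. It reasoned that a product with separated formal charges and a cumulated unit should stand well above the neutral conjugated reactant. The forecaster concluded that the barrier would have to exceed that gap, and it expected the intrinsic cost of the alkyl shift to come on top. The forecaster inferred that the transition state should look like the product, and it guessed a late one. For the geometry the forecaster expected the breaking bond to be somewhat longer than the forming one.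

Before we go to the computed values, let us read once again what the drawings themselves say. The methyl carbon C9 sits on C7, which also carries the amino group. One carbon separates C7 from N1, and N1 is doubly bonded to N2, which bears a hydrogen. In the product C9-N1 forms and C9-C7 breaks. N2 is drawn with a negative formal charge, and the nitrogen on C7 with a positive one.

We start with geometry, and with the bond that is being made. The optimised saddle point shows a C9-N1 distance of 2.05 Å at the transition state, and along the path this contact ends as a C9-N1 distance of 1.48 Å at the product end of the path. On this length, the blind forecast of 2.05 Å for C9-N1 at the transition state is exactly the calculated value and counts as a hit. Now the bond that is given up. It begins as a C9-C7 distance of 1.50 Å at the reactant end of the path, and at the top of the path we find a C9-C7 distance of 2.29 Å at the transition state. The forecast of 2.15 Å for C9-C7 is 0.14 Å shorter than the calculated value and counts as a hit. The structure is a true saddle point with a single imaginary frequency of 524i cm-1. Within that motion C9-N1 makes up 58% of the stretching of the two forming and breaking bonds in the imaginary mode, and C9-C7 makes up 42% of the stretching of the two forming and breaking bonds in the imaginary mode.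

Next we ask how the electrons are shared at that point. A word on definitions: charges are IAO charges and bond orders are Wiberg bond orders in the IAO basis, at B3LYP-D3(BJ)/def2-SVP. The calculation finds C9-N1 with a bond order of 0.41 at the transition state and C9-C7 with a bond order of 0.42. The neighbouring nitrogen pair comes out as N1-N2 with a bond order of 1.71. For the migrating carbon we have C9 with a charge of -0.40 e at the reactant end of the path and then C9 with a charge of -0.31 e at the transition state. The carbon it leaves is C7 with a charge of 0.18 e at the reactant end of the path and C7 with a charge of -0.06 e at the transition state. The nitrogen it goes to is N1 with a charge of -0.09 e at the reactant end of the path and N1 with a charge of 0.06 e at the transition state.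

How far have the bonds come? In terms of progress, C9-N1 stands at 42% of its change in bond order, and C9-C7 stands at 60% of its change in bond order. Over the pair, the two forming and breaking bonds have made 51% of their change in bond order on average. We also note that along the path the bonds change in one stage. Regarding where the saddle point lies, the blind forecast that the transition state would be late does not hold: this is a central transition state.

That leaves the energies. Our convention for them: energies are given in electronic energy at M06-2X/def2-TZVP//B3LYP-D3(BJ)/def2-SVP in the gas phase, unless something else is named, and a barrier is counted from the minimum at the reactant end of the path. From one end of the path to the other the computation yields a 43.9 kcal/mol reaction energy in electronic energy between the minima at the two ends of the path at M06-2X/def2-TZVP//B3LYP-D3(BJ)/def2-SVP in the gas phase. The climb to the saddle point comes out as a barrier of 96.0 kcal/mol in electronic energy above the minimum at the reactant end of the path at M06-2X/def2-TZVP//B3LYP-D3(BJ)/def2-SVP in the gas phase. Set against this height, the blind forecast of 65.0 kcal/mol for the barrier in electronic energy above the minimum at the reactant end of the path at M06-2X/def2-TZVP//B3LYP-D3(BJ)/def2-SVP in the gas phase lies 31.0 kcal/mol under the calculated value.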